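In `O=C[c:3]1nc[cH:9][n:2][n:6]1.CC(C)(C)C[C:8]#[CH:1]>>CC(C)(C)C[c:8]1[cH:9]cn[c:3](C=O)[cH:1]1.[N:2]#[N:6]`, the formyl group sits directly on C3, and the ring nitrogen that bears no label stands on the other side of C3 from N6. C9 carries only a hydrogen, and its ring neighbours are N2 and an unlabelled carbon. N2 and N6 are bonded to each other. In the alkyne `[CH:1]#[C:8]CC(C)(C)C`, C1 is the terminal carbon with its hydrogen, and C8 bears a methylene group that leads on to a tert-butyl group. Two bonds form, C3-C1 and C9-C8, and two break, C3-N6 and N2-C9. N2 and N6 leave as `N#N`. The other product, `CC(C)(C)Cc1ccnc(C=O)c1`, has a six-membered ring with one nitrogen, and the formyl group and the methylene-linked tert-butyl group both stand on that ring.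

The step drawn here, read from left to right, is a Diels-Alder reaction of a triazine or pyridazine with an alkyne in which dinitrogen leaves in the same kinetic step. From the saddle point the path followed at this level leads down to the aromatic ring and dinitrogen and passes the bicyclic adduct's geometry without stopping at a minimum.

What remains open is the height of this saddle point and the meaning of that height. Which number is meant by "the barrier", and how far does it move when the kind of energy or the level of theory changes? Energies are given in electronic energy at ωB97M-V/def2-TZVP//B3LYP-D3(BJ)/def2-SVP in the gas phase and a barrier is counted from the separated molecules, unless something else is named. On that convention, the calculation finds a 22.1 kcal/mol barrier in electronic energy above the separated molecules at ωB97M-V/def2-TZVP//B3LYP-D3(BJ)/def2-SVP in the gas phase.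

The kinds of energy come next, one after another. With zero-point energy, the saddle point stands at a 22.5 kcal/mol barrier in electronic energy with zero-point energy above the separated molecules at ωB97M-V/def2-TZVP//B3LYP-D3(BJ)/def2-SVP in the gas phase. For the geometry's own level, at B3LYP-D3(BJ)/def2-SVP in the gas phase, electronic energy with zero-point energy in place of electronic energy moves the barrier, counted from the separated molecules, by 0.4 kcal/mol: the two values count as about the same. Enthalpy is the next kind, with a 22.1 kcal/mol barrier in enthalpy above the separated molecules at ωB97M-V/def2-TZVP//B3LYP-D3(BJ)/def2-SVP in the gas phase. The corresponding comparison is this: at B3LYP-D3(BJ)/def2-SVP in the gas phase, enthalpy in place of electronic energy moves the barrier, counted from the separated molecules, by 0.0 kcal/mol: the two values count as about the same. Free energy follows, and the computed value is a 35.3 kcal/mol barrier in free energy (harmonic, 1 atm) above the separated molecules at ωB97M-V/def2-TZVP//B3LYP-D3(BJ)/def2-SVP in the gas phase. On the geometry's own level, at B3LYP-D3(BJ)/def2-SVP in the gas phase, free energy (harmonic, 1 atm) in place of electronic energy raises the barrier, counted from the separated molecules, by 13.2 kcal/mol.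

The soft vibrations can be treated in another way. The treatment of low modes after Grimme places the entropy of each vibration between that of a harmonic oscillator and that of a free rotor, nearer the rotor the softer the vibration, and it leaves zero-point energy and enthalpy harmonic. This treatment brings a 36.3 kcal/mol barrier in free energy (low modes after Grimme, 1 atm) above the separated molecules at ωB97M-V/def2-TZVP//B3LYP-D3(BJ)/def2-SVP in the gas phase.

The standard state remains as a choice. The harmonic treatment then brings a 33.4 kcal/mol barrier in free energy (harmonic, 1 M) above the separated molecules at ωB97M-V/def2-TZVP//B3LYP-D3(BJ)/def2-SVP in the gas phase. With the soft vibrations treated as just described, the calculation arrives at a 34.5 kcal/mol barrier in free energy (low modes after Grimme, 1 M) above the separated molecules at ωB97M-V/def2-TZVP//B3LYP-D3(BJ)/def2-SVP in the gas phase.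

What, then, does the level of theory do on unchanged geometries? Level after level on the same structures (the saddle point and the minima on both sides, from B3LYP-D3(BJ)/def2-SVP), the barrier in electronic energy above the separated molecules in the gas phase reads 18.9 kcal/mol at B3LYP-D3(BJ)/def2-SVP, 20.8 kcal/mol at M06-2X/6-311+G(d,p), 22.6 kcal/mol at M06-2X/def2-TZVP, 22.4 kcal/mol at ωB97X-D/def2-SVP and 22.1 kcal/mol at ωB97M-V/def2-TZVP. Against the geometry's own level, from B3LYP-D3(BJ)/def2-SVP to M06-2X/6-311+G(d,p)//B3LYP-D3(BJ)/def2-SVP the barrier, counted from the separated molecules, rises by 1.9 kcal/mol; both barriers are in electronic energy in the gas phase. In the same comparison, from B3LYP-D3(BJ)/def2-SVP to M06-2X/def2-TZVP//B3LYP-D3(BJ)/def2-SVP the barrier, counted from the separated molecules, rises by 3.7 kcal/mol; both barriers are in electronic energy in the gas phase. The remaining comparison completes the series: from B3LYP-D3(BJ)/def2-SVP to ωB97X-D/def2-SVP//B3LYP-D3(BJ)/def2-SVP the barrier, counted from the separated molecules, rises by 3.5 kcal/mol; both barriers are in electronic energy in the gas phase.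

Where does the step lead? The path ends at the two products drawn at the outset. The step has a -101.3 kcal/mol reaction energy in electronic energy between the minima at the two ends of the path at B3LYP-D3(BJ)/def2-SVP in the gas phase. The path closes with a -103.5 kcal/mol reaction energy in electronic energy between the minima at the two ends of the path at ωB97M-V/def2-TZVP//B3LYP-D3(BJ)/def2-SVP in the gas phase.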